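Which groups sit on the reacting atoms? The drawn reaction tells: `CC(=O)[N-:4][N+:9](C)=[CH2:6].c1coc([C:7]#[CH:3])n1>>CC(=O)[N:4]1[N:9](C)[CH2:6][C:7](c2ncco2)=[CH:3]1`. N4 carries the acetyl group and is joined to N9. N9 carries a methyl group and is doubly bonded to the methylene end C6. In the alkyne, C7 carries the oxazole ring, and C3 is the terminal carbon with its one hydrogen. As drawn, from left to right, this step is a 1,3-dipolar cycloaddition of an azomethine imine to an alkyne. Two bonds must form, C6-C7 and N4-C3. C6-N9 drops to a single bond, and C3-C7 drops from a triple to a double bond. The product carries a five-membered ring.

What could those groups do to the energy? The forecaster reasoned that the acetyl group would spread the negative charge of the dipole into its carbonyl. It reasoned that this would make the dipole less reactive and the barrier somewhat higher than for a bare azomethine imine. The forecaster judged the closure strongly exothermic, since two pi bonds would become two sigma bonds. It expected the acetyl stabilization and some lost conjugation between oxazole and alkyne to trim that energy a little.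

How high is the barrier, then, and counted from where? Energies are given in electronic energy at ωB97M-V/def2-TZVP//B3LYP-D3(BJ)/def2-SVP in the gas phase and a barrier is counted from the separated molecules, unless something else is named. The calculation gives a 7.4 kcal/mol barrier above the separated molecules, in electronic energy at ωB97M-V/def2-TZVP//B3LYP-D3(BJ)/def2-SVP in the gas phase. On that climb, the blind forecast of 17.0 kcal/mol for the barrier in electronic energy above the separated molecules at ωB97M-V/def2-TZVP//B3LYP-D3(BJ)/def2-SVP in the gas phase came out 9.6 kcal/mol too high.

That number is a bare electronic energy. What happens once vibrations enter? Zero-point energy brings an 8.4 kcal/mol barrier above the separated molecules, in electronic energy with zero-point energy at ωB97M-V/def2-TZVP//B3LYP-D3(BJ)/def2-SVP in the gas phase. What is the enthalpy of activation? It is the heat that must go in at constant pressure to bring the reacting partners up to the saddle point. For this quantity the computed value is an 8.1 kcal/mol barrier above the separated molecules, in enthalpy at ωB97M-V/def2-TZVP//B3LYP-D3(BJ)/def2-SVP in the gas phase. Free energy is the next question, and the harmonic treatment arrives at a 21.1 kcal/mol barrier above the separated molecules, in free energy (harmonic, 1 atm) at ωB97M-V/def2-TZVP//B3LYP-D3(BJ)/def2-SVP in the gas phase. The barrier, counted from the separated molecules, rises by 13.7 kcal/mol when free energy (harmonic, 1 atm) takes the place of electronic energy at B3LYP-D3(BJ)/def2-SVP in the gas phase. Does the handling of the low modes alter that? Their treatment after Grimme brings a 21.8 kcal/mol barrier above the separated molecules, in free energy (low modes after Grimme, 1 atm) at ωB97M-V/def2-TZVP//B3LYP-D3(BJ)/def2-SVP in the gas phase. And the standard state? With harmonic modes, the change of standard state leaves a 19.2 kcal/mol barrier above the separated molecules, in free energy (harmonic, 1 M) at ωB97M-V/def2-TZVP//B3LYP-D3(BJ)/def2-SVP in the gas phase. The Grimme treatment at that standard state gives a 19.9 kcal/mol barrier above the separated molecules, in free energy (low modes after Grimme, 1 M) at ωB97M-V/def2-TZVP//B3LYP-D3(BJ)/def2-SVP in the gas phase.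

How much hangs on the method, with the structures kept fixed? One set of structures, the saddle point and the minima on both sides as optimised at B3LYP-D3(BJ)/def2-SVP, gives a barrier in electronic energy above the separated molecules in the gas phase of 2.5 kcal/mol at B3LYP-D3(BJ)/def2-SVP, 2.5 kcal/mol at B3LYP-D3(BJ)/6-31G(d), 5.0 kcal/mol at M06-2X/6-31G(d), 7.9 kcal/mol at M06-2X/def2-TZVP and 7.4 kcal/mol at ωB97M-V/def2-TZVP. Set against the geometry's own level, going from B3LYP-D3(BJ)/def2-SVP to B3LYP-D3(BJ)/6-31G(d)//B3LYP-D3(BJ)/def2-SVP, in electronic energy in the gas phase, moves the barrier, counted from the separated molecules, by 0.0 kcal/mol: the two values count as about the same. The hybrid with the small basis comes next: going from B3LYP-D3(BJ)/def2-SVP to M06-2X/6-31G(d)//B3LYP-D3(BJ)/def2-SVP, in electronic energy in the gas phase, raises the barrier, counted from the separated molecules, by 2.5 kcal/mol. With the triple-zeta basis, going from B3LYP-D3(BJ)/def2-SVP to M06-2X/def2-TZVP//B3LYP-D3(BJ)/def2-SVP, in electronic energy in the gas phase, raises the barrier, counted from the separated molecules, by 5.4 kcal/mol.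

Where does the step lead? The path shows a reaction energy of -63.7 kcal/mol between the minima at the two ends of the path, in electronic energy at ωB97M-V/def2-TZVP//B3LYP-D3(BJ)/def2-SVP in the gas phase. The geometry's own level gives a reaction energy of -64.3 kcal/mol between the minima at the two ends of the path, in electronic energy at B3LYP-D3(BJ)/def2-SVP in the gas phase. The two sides show a reaction energy of -70.5 kcal/mol between the separate, relaxed molecules of the two sides, in electronic energy at ωB97M-V/def2-TZVP//B3LYP-D3(BJ)/def2-SVP in the gas phase. The blind forecast of -42.0 kcal/mol for the reaction energy in electronic energy between the separate, relaxed molecules of the two sides at ωB97M-V/def2-TZVP//B3LYP-D3(BJ)/def2-SVP in the gas phase came out 28.5 kcal/mol too high.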